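Groups at the reacting atoms, read off `[BH3-:9][NH3+:5].C[C:1](c1cccc(C(F)(F)F)c1)=[O:6]>>[BH2:9][NH2:5].C[C@@H:1](c1cccc(C(F)(F)F)c1)[OH:6]`: the carbonyl carbon C1 carries a methyl group and a benzene ring, and that ring has a trifluoromethyl group meta to C1. The step drawn here, read from left to right, is a transfer of two hydrogens from an amine borane to a carbonyl group.

The amine borane here is ammonia borane, `[BH3-:9][NH3+:5]`. B9 and N5 are bonded to each other, and each carries three hydrogens: H9 is one of the three on B9, H5 one of the three on N5. As drawn, B9 has a formal negative charge and N5 a formal positive charge. The ketone `C[C:1](=[O:6])c1cccc(C(F)(F)F)c1` has its double bond between C1 and O6, and O6 has no other partner.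

Reading from left to right, the B9-H9 bond breaks and H9-C1 forms as a new bond at the carbonyl carbon. The H5-N5 bond breaks and H5-O6 forms as a new bond at the oxygen. C1-O6 drops to a single bond. The products are `[BH2:9][NH2:5]`, in which B9 is bonded to N5, each with two hydrogens and neither with a formal charge, and the alcohol `C[C@H:1]([OH:6])c1cccc(C(F)(F)F)c1`. In the alcohol, C1 carries the methyl group, the substituted ring, the former H9 and O6, and it is drawn with one defined configuration. O6 is a hydroxyl oxygen bearing the former H5.

A solvent model enters by single points alone, on the geometries optimised in the gas phase; each barrier stands above the separated molecules; one level serves throughout, B3LYP-D3(BJ)/def2-SVP, and the energies are electronic. For this step the calculation gives a barrier of 2.5 kcal/mol in the gas phase and of 12.3 kcal/mol in a conductor-like polarizable continuum model of acetonitrile, and the shift is +9.8 kcal/mol. Taking the 62 counted steps of the class together, the barrier shifts by a median of +9.6 kcal/mol, in eight of ten steps by +8.3 kcal/mol to +10.7 kcal/mol; this step, itself counted, lies within that span. As for a further step of this class, the barrier in the conductor-like model of acetonitrile is estimated as the one in the gas phase plus 9.6 kcal/mol; that estimate has a margin of 1.3 kcal/mol (so far does the span reach from its median); that margin is on the change of medium alone. For the step at hand, 2.5 kcal/mol plus 9.6 kcal/mol gives 12.1 kcal/mol; the barrier computed in the conductor-like model of acetonitrile is 12.3 kcal/mol; the gap, 0.2 kcal/mol, lies inside the margin; the barrier in the gas phase, left as it is, lies 9.8 kcal/mol from the value computed in the conductor-like model of acetonitrile.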